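In `[Cl:9][C:7][Cl:5].C[C:8]#[C:6]C1OCCO1>>C[C:8]1=[C:6](C2OCCO2)[C@:7]1([Cl:9])[Cl:5]`, the bonds to be made are C7-C8 and C7-C6, and no bond is drawn as broken. As drawn, from left to right, this step is an addition of a singlet carbene to an alkyne (a cyclopropene forms). Both new bonds end on C7, the carbene carbon of dichlorocarbene, `[Cl:9][C:7][Cl:5]`, which carries Cl5 and Cl9 and has no other partner. The other molecule on the left, `C[C:8]#[C:6]C1OCCO1`, is an alkyne whose two triple-bonded carbons are C8 and C6. C8 bears a methyl group. C6 bears a dioxolane ring, a five-membered ring of three carbons and two oxygens, joined to C6 through the carbon that stands between the two oxygens. On the right stands a single molecule, `C[C:8]1=[C:6](C2OCCO2)[C:7]1([Cl:9])[Cl:5]`, a cyclopropene whose three-membered ring is made of C6, C7 and C8. C8-C6 is drawn as a triple bond in the alkyne and as a double bond in this ring. C7 is a ring carbon in the product, with four bonds, to C6, C8, Cl5 and Cl9. The geometries come from B3LYP-D3(BJ)/def2-SVP and stay the same at both levels; all energies are electronic energies in the gas phase; each reaction energy is taken between the separate, relaxed molecules of the two sides. At B3LYP-D3(BJ)/def2-SVP this step's reaction energy is -76.5 kcal/mol; at ωB97M-V/def2-TZVP it is -70.3 kcal/mol: a shift of +6.2 kcal/mol. Within the class, over 239 counted steps, shifts run from +5.0 kcal/mol to +7.3 kcal/mol in eight cases of ten, with a median of +6.1 kcal/mol; among those counted, this step lies inside that span. As to a further step of the class, the estimate of the reaction energy at ωB97M-V/def2-TZVP is the value at B3LYP-D3(BJ)/def2-SVP plus 6.1 kcal/mol, with a margin of 1.2 kcal/mol, that span's farthest reach from its median; the margin is on the shift between the two levels alone, not on how accurate either level is. On this step: -76.5 kcal/mol plus 6.1 kcal/mol gives -70.4 kcal/mol; the calculation at ωB97M-V/def2-TZVP has -70.3 kcal/mol; the difference, 0.1 kcal/mol, is inside the margin.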